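`C/[C:6]([CH3:2])=[CH:7]/[CH:1]=[N:3]/C1CC1>>C[C:6](=[CH2:2])/[CH:7]=[CH:1]\[NH:3]C1CC1`

`C/[C:6]([CH3:2])=[CH:7]/[CH:1]=[N:3]/c1ccc(Br)cc1>>C[C:6](=[CH2:2])/[CH:7]=[CH:1]\[NH:3]c1ccc(Br)cc1`

Each of the two reactions drawn here, read from left to right, is a [1,5] sigmatropic shift of hydrogen from a methyl group, cis to the imine carbon and facing the lone pair of nitrogen, to the nitrogen of a 1-azadiene, giving a dienamine.

The single change between the two structures is the group on N3. In the cyclopropyl member that group is a saturated ring of three carbons, attached through one of them; in the 4-bromophenyl member it is a benzene ring with bromine opposite the point of attachment. In each member the group sits directly on an atom that gains a bond, and no bond inside the group forms or breaks. Each reactant is an imine conjugated with a carbon-carbon double bond: N3 is double-bonded to C1, C1 is bonded to C7, C7 is double-bonded to C6, and C6 carries two methyl groups, of which C2 is the one that reacts. In both reactions the H2-N3 bond forms and the H2-C2 bond breaks, so that H2 passes from C2 to N3. C2-C6 rises to a double bond and C7-C1 rises to a double bond; C6-C7 drops to a single bond and C1-N3 drops to a single bond. The products are dienamines in which N3 bears the former H2 as well as its cyclopropyl or 4-bromophenyl group, while C2 has become a methylene end and C6 keeps its other methyl group.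

At 1.0 kcal/mol or less a gap counts as too close to call; all barriers here are electronic energies in the gas phase; both members' barriers are counted from the reactant at its lowest located minimum; no structure is optimised anew for either level: the geometries are those of B3LYP-D3(BJ)/def2-SVP. For the cyclopropyl member the barrier at B3LYP-D3(BJ)/def2-SVP is 28.6 kcal/mol, for the 4-bromophenyl member it is 25.3 kcal/mol; the 4-bromophenyl member's is the lower by 3.3 kcal/mol. At ωB97M-V/def2-TZVP the barrier is 32.4 kcal/mol for the cyclopropyl member and 29.1 kcal/mol for the 4-bromophenyl member; the gap is 3.3 kcal/mol, and the lower barrier is the 4-bromophenyl member's. Going from B3LYP-D3(BJ)/def2-SVP to ωB97M-V/def2-TZVP, the barrier of the cyclopropyl member moves by +3.8 kcal/mol, that of the 4-bromophenyl member by +3.8 kcal/mol; the gap, the 4-bromophenyl member's barrier less the cyclopropyl member's, stays at -3.3 kcal/mol: no move, to the tenth. Among 59 counted pairs that 47 reactions of the class form, 3.9 kcal/mol is the median size of a barrier's move and 0.3 kcal/mol that of a gap's; eight of ten gaps move by 0.8 kcal/mol or less; 44 of the pairs have a gap that is called at B3LYP-D3(BJ)/def2-SVP: at ωB97M-V/def2-TZVP the order is kept in 39 of these, turned round in none and too close to call in 5; this pair is one of those counted. Where a further pair of the class comes in, what the gap is at B3LYP-D3(BJ)/def2-SVP serves as the estimate at ωB97M-V/def2-TZVP, and 0.8 kcal/mol is what eight of ten keep within; the barriers themselves move at least twice as far: 3.9 kcal/mol in the median against 0.3 kcal/mol; none of these numbers says how accurate either level is. Here the gap moves by 0.0 kcal/mol and so lies within the 0.8 kcal/mol that eight of ten keep; the 4-bromophenyl member has the lower barrier at B3LYP-D3(BJ)/def2-SVP and at ωB97M-V/def2-TZVP alike: the order holds.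

How often such an estimate holds was counted on some computed cases of the class; for further cases it may hold less often.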